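Look at the groups around the reacting atoms in `OC[C@H]1C[CH2:8][CH2:4][O:2]1>>OC[C@@H](C[CH3:8])[O+:2]=[CH-:4]`. The reactant, `OC[C@H]1C[CH2:8][CH2:4][O:2]1`, is a five-membered ring of one oxygen and four carbons. O2 is the ring oxygen. On one side it is bonded to C4, a ring methylene carrying two hydrogens, one of them H4. On its other side O2 is bonded to the one substituted ring carbon, which bears a hydroxymethyl group and a single hydrogen. That carbon is a stereocentre as drawn, and none of its bonds changes in this step. What stands next to C4? C8, another ring methylene with two hydrogens of its own, joined in turn to the remaining ring methylene, which closes the ring back to the substituted carbon. So none of the reacting atoms carries the hydroxymethyl group: beyond the ring bonds, C4 and C8 carry hydrogens alone. You now have one step in front of you, and it has a class. What is called its class here: steps of two public data sets, computed anew, whose bonds form, break and change in order between the same elements and in the same pattern as this one's. Which bonds change? One bond forms and two break. H4 leaves C4: the C4-H4 bond breaks and the new C8-H4 bond forms. C8-C4 breaks in the same step, and that opens the ring. C4-O2 rises to a double bond. At the saddle point, C4, C8 and H4 form a ring of three atoms, and C4-O2 lies outside that ring. What is new in the product, `[CH-:4]=[O+:2][C@H](C[CH3:8])CO`? It has no ring: an ethyl group ending in C8, now a methyl carbon, sits on the carbon bearing the hydroxymethyl group, C4 is left with one hydrogen and a formal negative charge, and O2 carries a formal positive charge. Counted from the minimum at the reactant end of the path: electronic energies, gas phase, geometries from B3LYP-D3(BJ)/def2-SVP throughout. Between M06-2X/def2-TZVP and ωB97M-V/def2-TZVP this step's barrier moves by -0.4 kcal/mol: from 88.7 kcal/mol to 88.3 kcal/mol. That move has a median of -0.8 kcal/mol in its class (223 steps computed alike) and runs from -2.2 kcal/mol to -0.2 kcal/mol in eight of ten: this step lies inside that span. The barrier at M06-2X/def2-TZVP with the class's median added came within 1.4 kcal/mol of the barrier at ωB97M-V/def2-TZVP in eight of ten or more of these steps: allow for as much on a next step of the class. For this step the sum is 87.9 kcal/mol and the barrier at ωB97M-V/def2-TZVP 88.3 kcal/mol: 0.4 kcal/mol apart, within the allowance; taken as it is, the barrier at M06-2X/def2-TZVP misses that at ωB97M-V/def2-TZVP by 0.4 kcal/mol; this step is one of the 223 steps counted.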